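Which groups sit on or next to the atoms that react? The drawn reaction has to answer that first: `COc1cccc([C:4]2=[C:1](C)[CH2:8][O:9][C:6](=O)[CH2:2]2)c1>>COc1cccc([C:4]([C:1](C)=[CH2:8])=[CH2:2])c1.O=[C:6]=[O:9]`. The reactant holds a six-membered ring with an ester group built into it. C4 carries the methoxyphenyl group and C1 carries a methyl group, and these two atoms share the ring double bond. C8 is a methylene joined to the ring oxygen O9, and C2 is a methylene joined to the carbonyl carbon C6.

What must change to reach the products? Two bonds break: C2-C6 and C8-O9. C2-C4 rises to a double bond, C1-C8 rises to a double bond, and C4-C1 drops to a single bond. O9-C6 rises to a double bond, and C6 leaves with its two oxygens as carbon dioxide. As drawn, from left to right, this step is a retro-hetero-Diels-Alder loss of carbon dioxide from a 3,6-dihydro-2-pyranone to a diene.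

What would the structures alone lead one to expect of the climb? The forecaster reasoned that two sigma bonds must stretch in concert. It reasoned that the ring had no aromatic driving force to gain. The forecaster expected conjugation of the aryl and methyl groups with the new diene to ease the saddle point only modestly.

And the balance of the whole step? The forecaster argued that the loss of two sigma bonds should be roughly repaid by the strong bonds of carbon dioxide and by the conjugation of the new diene. It expected the electronic balance to come out slightly downhill.

One saddle point can be quoted as several different numbers, and a sceptic asks which one is meant. The terms come first: energies are given in electronic energy at ωB97M-V/def2-TZVP//B3LYP-D3(BJ)/def2-SVP in the gas phase, unless something else is named, and a barrier is counted from the reactant at its lowest located minimum. On those terms the climb comes to a barrier of 42.7 kcal/mol in electronic energy above the reactant at its lowest located minimum at ωB97M-V/def2-TZVP//B3LYP-D3(BJ)/def2-SVP in the gas phase. The blind forecast of 42.0 kcal/mol for the barrier in electronic energy above the reactant at its lowest located minimum at ωB97M-V/def2-TZVP//B3LYP-D3(BJ)/def2-SVP in the gas phase came out 0.7 kcal/mol too low, which counts as a hit.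

How much of that figure hangs on the method, with the geometries left untouched? The barrier in electronic energy above the reactant at its lowest located minimum in the gas phase, always with the saddle point and the minima on both sides as optimised at B3LYP-D3(BJ)/def2-SVP, comes to 36.4 kcal/mol at B3LYP-D3(BJ)/def2-SVP, 33.8 kcal/mol at B3LYP-D3(BJ)/def2-TZVP, 43.3 kcal/mol at M06-2X/6-311+G(d,p), 44.6 kcal/mol at ωB97X-D/def2-SVP and 42.7 kcal/mol at ωB97M-V/def2-TZVP. How far does each method sit from the one that made the geometries? For the first comparison, set against B3LYP-D3(BJ)/def2-SVP, B3LYP-D3(BJ)/def2-TZVP//B3LYP-D3(BJ)/def2-SVP lowers the barrier, counted from the reactant at its lowest located minimum, by 2.6 kcal/mol, both in electronic energy in the gas phase. Second, set against B3LYP-D3(BJ)/def2-SVP, M06-2X/6-311+G(d,p)//B3LYP-D3(BJ)/def2-SVP raises the barrier, counted from the reactant at its lowest located minimum, by 6.9 kcal/mol, both in electronic energy in the gas phase. Third, set against B3LYP-D3(BJ)/def2-SVP, ωB97X-D/def2-SVP//B3LYP-D3(BJ)/def2-SVP raises the barrier, counted from the reactant at its lowest located minimum, by 8.2 kcal/mol, both in electronic energy in the gas phase.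

Where does the step lead once the saddle point is passed? The ends of the path and the separated products both need asking about. The path shows a reaction energy of 0.2 kcal/mol in electronic energy between the minima at the two ends of the path at ωB97M-V/def2-TZVP//B3LYP-D3(BJ)/def2-SVP in the gas phase. The same minima carry a reaction energy of -0.6 kcal/mol in electronic energy between the minima at the two ends of the path at B3LYP-D3(BJ)/def2-SVP in the gas phase. The separated products have a reaction energy of 3.2 kcal/mol in electronic energy between the separate, relaxed molecules of the two sides at ωB97M-V/def2-TZVP//B3LYP-D3(BJ)/def2-SVP in the gas phase. The blind forecast of -6.0 kcal/mol for the reaction energy in electronic energy between the separate, relaxed molecules of the two sides at ωB97M-V/def2-TZVP//B3LYP-D3(BJ)/def2-SVP in the gas phase came out 9.2 kcal/mol too low.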